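Both reactions join a diene to the same dienophile, `O=C/[CH:4]=[CH:6]/C(F)(F)F`, which carries a formyl group on C4 and a trifluoromethyl group on C6. For the methyl member the reaction as drawn is `C/[CH:2]=[CH:7]/[CH:1]=[CH2:8].O=C/[CH:4]=[CH:6]/C(F)(F)F>>C[C@@H:2]1[CH:7]=[CH:1][CH2:8][C@@H:4](C=O)[C@@H:6]1C(F)(F)F`. Its diene, `[CH2:8]=[CH:1]/[CH:7]=[CH:2]/C`, has the methyl group on C2, and C8 is a methylene end. The other member starts from the diene `[CH2:8]=[CH:1]/[CH:7]=[CH:2]/C(F)(F)F`, with a trifluoromethyl group on C2 in the same position. Nothing else differs between the two reactions. C2-C6 and C8-C4 form, and a new ring of six atoms closes. C1-C7 rises to a double bond, while C7-C2, C8-C1 and C4-C6 drop to single bonds. The varied group therefore sits on an atom that gains a bond.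

The forecaster reasoned that a methyl group would give electron density to the diene and improve its match with an electron-poor dienophile. The forecaster expected a trifluoromethyl group to withdraw density and worsen that match. It reasoned that this group would also get in the way of the dienophile's own trifluoromethyl group at C6. The forecaster concluded that both effects would point the same way. It expected the methyl member to have the lower barrier, and it guessed a definite size for the gap.

Unless something else is named, an energy here is an electronic energy at ωB97M-V/def2-TZVP on geometries from B3LYP-D3(BJ)/def2-SVP in the gas phase, and a barrier is counted from the separated molecules. The blind forecast that the methyl member would have the lower barrier holds: the barrier in electronic energy above the separated molecules at ωB97M-V/def2-TZVP//B3LYP-D3(BJ)/def2-SVP in the gas phase for the methyl member, 14.5 kcal/mol, is lower than that for the trifluoromethyl member, 17.1 kcal/mol. On the size of the difference, the blind forecast of 5.0 kcal/mol for the gap by which the methyl member would lie below the other, both barriers taken in electronic energy above the separated molecules at ωB97M-V/def2-TZVP//B3LYP-D3(BJ)/def2-SVP in the gas phase, came out 2.4 kcal/mol too large. Read from one member to the other, the barrier in electronic energy above the separated molecules at ωB97M-V/def2-TZVP//B3LYP-D3(BJ)/def2-SVP in the gas phase of the trifluoromethyl member lies 2.6 kcal/mol above that of the methyl member.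

What do the two transition states look like, beginning with the atom that carries the varied group? Charges are IAO charges and bond orders are Wiberg bond orders in the IAO basis, at B3LYP-D3(BJ)/def2-SVP. At that atom, the charge on C2 at the transition state of the methyl member, -0.07 e, is more positive than that at the transition state of the trifluoromethyl member, -0.16 e. For the two forming bonds and the remaining reacting carbons, the two members are about the same in the mean share of their change in bond order that the two forming bonds have made, the charge on C8, the charge on C4, the charge on C6 and the synchronicity, all at the transition state. As for the position along the path, the transition state is early in both members.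

The products are `C[C@@H]1C=CC[C@@H](C=O)[C@@H]1C(F)(F)F` for the methyl member and `O=C[C@H]1CC=C[C@H](C(F)(F)F)[C@@H]1C(F)(F)F` for the trifluoromethyl member. Where the step ends, the reaction energy in electronic energy between the separate, relaxed molecules of the two sides at ωB97M-V/def2-TZVP//B3LYP-D3(BJ)/def2-SVP in the gas phase for the methyl member, -46.3 kcal/mol, and that for the trifluoromethyl member, -45.9 kcal/mol, are about the same. Finally, for the reader to set beside the first pair of barriers, the barrier in electronic energy above the separated molecules at B3LYP-D3(BJ)/def2-SVP in the gas phase for the trifluoromethyl member, 8.5 kcal/mol, is higher than that for the methyl member, 6.9 kcal/mol.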